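What did the forecaster have to go on, and what was withheld? It saw the open chain `C[C:6](C)=[N:4]/[CH:1]=[CH:5]/N` and the four-membered ring `C[C:6]1(C)[N:4]=[CH:1][CH:5]1N`, the list of bonds that change, the method and the medium. It saw no energy, no distance and no bond order.

The drawn structures already say a good deal. C6 carries two methyl groups and is doubly bonded to N4. C5 carries the amino group and is doubly bonded to C1. C6-C5 forms, and with it a ring of four atoms closes. C1-C5 drops to a single bond, C1-N4 rises to a double bond, and C6-N4 drops to a single bond.

How costly should that be? The forecaster reasoned that the closure would give up the conjugation of the open chain and end in an unfavourable small ring. It expected the amino group on C5 and the imine carbon C6 to act as a push-pull pair, which should ease the closure relative to an all-carbon chain. The methyl groups on C6 were thought to help in one respect and to hinder the approach of C5 in another. The forecaster judged that the reaction would be uphill, so the transition state should resemble the product. On the same reasoning it expected the new bond to be well developed at that point.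

What has to be known to test this? The distance comes up for inspection at the saddle point, where the reacting atoms form the ring of four. The calculation gives C6-C5 measuring 2.13 Å at the transition state, against C6-C5 measuring 1.58 Å at the product end of the path. The motion across the saddle point has a single imaginary frequency of 470i cm-1.

How far has the bonding itself moved? A convention is needed here: the bond orders are of Wiberg's kind, in the IAO basis and the charges are IAO charges, at B3LYP-D3(BJ)/def2-SVP. The calculation then gives a C6-C5 bond order of 0.47 at the transition state, and C6-C5 has covered 47% of the way to its product bond order. The other three bonds of the ring show a C1-C5 bond order of 1.24, a C1-N4 bond order of 1.62 and a C6-N4 bond order of 1.26. As for the course of the change, along the path the bonds change in one stage.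

Does charge separate between the two ends? The calculation gives -0.06 e on C5 at the reactant end of the path and 0.17 e on C6. At the saddle point it gives -0.08 e on C5 at the transition state and 0.13 e on C6.

Now the energies, and the convention for them: unless something else is named, an energy here is an electronic energy at M06-2X/def2-TZVP on geometries from B3LYP-D3(BJ)/def2-SVP in the gas phase, and a barrier is counted from the minimum at the reactant end of the path. The calculation gives a barrier of 37.7 kcal/mol in electronic energy above the minimum at the reactant end of the path at M06-2X/def2-TZVP//B3LYP-D3(BJ)/def2-SVP in the gas phase. For the closure as a whole it gives a reaction energy of 9.4 kcal/mol in electronic energy between the minima at the two ends of the path at M06-2X/def2-TZVP//B3LYP-D3(BJ)/def2-SVP in the gas phase.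

The verdicts come item by item. On the height: the blind forecast of 38.0 kcal/mol for the barrier in electronic energy above the minimum at the reactant end of the path at M06-2X/def2-TZVP//B3LYP-D3(BJ)/def2-SVP in the gas phase came out 0.3 kcal/mol too high, which counts as a hit. On the distance: the blind forecast of 2.05 Å for C6-C5 at the transition state came out 0.08 Å too short, which counts as a hit. On the place of the saddle point along the path: the blind forecast that the transition state would be late does not hold: this is a central transition state.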